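Faced with `CCO/[CH:4]=[CH:2]/[CH2:9][B:3](F)F>>CCO[C@@H:4]([CH:2]=[CH2:9])[B:3](F)F`, the forecaster thought of a boron group walking along a chain of three carbons. As drawn, from left to right, this step is a 1,3-borotropic shift of an allylboron compound. On the left B3 sits on C9, the end methylene carbon, with two fluorines on boron, and the ethoxy group sits on C4 of the C2-C4 double bond. On the right B3 sits on C4, the carbon bearing the ethoxy group, and C2 and C9 share the double bond. So B3-C4 forms and B3-C9 breaks, C2-C4 drops to a single bond and C9-C2 rises to a double bond.

The forecaster pictured B3 bridging C9 and C4 with its empty orbital reaching across the allyl unit. It reasoned that this vacant orbital should make the passage easy. It expected the two fluorines to feed lone-pair density into that orbital, which would leave boron a weaker acceptor than a dialkylboryl group. That weakness should push the barrier above the values of simple allylboranes. The forecaster judged the barrier by weighing that penalty against the easy bridged geometry.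

The forecaster reasoned that the ethoxy group on C4 would make the alkene an enol ether polarised toward C2 as its nucleophilic end. Boron would then have to land on the less nucleophilic carbon, and the forecaster thought that the early bonding to C4 would suffer for it. The forecaster mistakenly thought that in the product the oxygen lone pair could donate into the boron orbital through the shared carbon, which is saturated and blocks such conjugation; it also reasoned that the conjugation of the enol ether would be lost. The forecaster concluded that these effects would come close to balancing, and that the transition state should sit near the middle. It expected both boron-carbon distances to be stretched and nearly equal, with B3-C9 marginally shorter than B3-C4.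

Now for what the calculation gives. For the energies, energies are given in electronic energy at ωB97M-V/def2-TZVP//B3LYP-D3(BJ)/def2-SVP in the gas phase and a barrier is counted from the minimum at the reactant end of the path, unless something else is named. Comparing start and finish, the calculation gives an 8.5 kcal/mol reaction energy at ωB97M-V/def2-TZVP//B3LYP-D3(BJ)/def2-SVP in the gas phase, in electronic energy, between the minima at the two ends of the path. The path runs in one stage. Between the two ends stands a barrier of 34.8 kcal/mol at ωB97M-V/def2-TZVP//B3LYP-D3(BJ)/def2-SVP in the gas phase, in electronic energy, above the minimum at the reactant end of the path. The blind forecast of 16.0 kcal/mol for the barrier in electronic energy above the minimum at the reactant end of the path at ωB97M-V/def2-TZVP//B3LYP-D3(BJ)/def2-SVP in the gas phase was 18.8 kcal/mol too low.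

Next come the two bonds at boron. The bond that boron leaves has a B3-C9 distance of 1.57 Å at the reactant end of the path and a B3-C9 distance of 1.90 Å at the transition state. The forecast of 1.97 Å for B3-C9 was 0.07 Å too long, which counts as a hit. The bond that boron makes has a B3-C4 distance of 1.77 Å and a B3-C4 distance of 1.58 Å at the product end of the path. The blind forecast of 2.05 Å for B3-C4 at the transition state was 0.28 Å too long. The guess that B3-C9 would be shorter than B3-C4 at the transition state did not hold.

What about the electrons on the way across? Here bond orders are Wiberg bond orders in the IAO basis and charges are IAO charges, at B3LYP-D3(BJ)/def2-SVP. Boron carries 0.74 e on B3 at the reactant end of the path and 0.64 e on B3 at the transition state. The carbon it leaves carries -0.43 e on C9 at the reactant end of the path and -0.35 e on C9 at the transition state. The carbon it reaches carries 0.06 e on C4 at the reactant end of the path and -0.03 e on C4 at the transition state.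

The saddle point itself has B3-C4 with a bond order of 0.58 and B3-C9 with a bond order of 0.49. Along the allyl chain it has C9-C2 with a bond order of 1.33 and C2-C4 with a bond order of 1.19. B3-C4 has covered 61% of the way to its product bond order, and B3-C9 has covered 51% of the way to its product bond order. The two forming and breaking bonds have made 56% of their change in bond order on average. Concerning the overall look of the saddle point, the blind forecast that the transition state would be central holds: this is a central transition state.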